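`C1C[C:5](=[CH2:8])[C:3]1=[CH2:7].CC[C:1]#[C:2]C(C)=O`

I have to make C7-C1 and C8-C2 in `C1C[C:5](=[CH2:8])[C:3]1=[CH2:7].CC[C:1]#[C:2]C(C)=O>>CC[C:1]1=[C:2](C(C)=O)[CH2:8][C:5]2=[C:3](CC2)[CH2:7]1`. As drawn, no bond is lost outright. I read the partners. `[CH2:7]=[C:3]1CC[C:5]1=[CH2:8]` is a four-membered ring with two neighbouring ring carbons, C3 and C5, each carrying an exocyclic methylene: C7 on C3, C8 on C5. `CC[C:1]#[C:2]C(C)=O` has a triple bond between C1 and C2, an ethyl group on C1 and an acetyl group on C2. So C7 goes to C1, and C8 goes to C2.

The other bonds of the drawing change with them. C7-C3 drops to a single bond. C5-C8 drops to a single bond. C3-C5 rises to a double bond. C1-C2 drops to a double bond. The product is `CCC1=C(C(C)=O)CC2=C(CC2)C1`, with the four-membered ring still in place.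

As drawn, from left to right, this step is a Diels-Alder reaction with an alkyne as the dienophile. Turning an acyl group about its bond to the alkyne carbon can give more than one saddle point, and only one of them is given here, so its barrier is not shown to be the lowest; in a check of twelve reactions of ester and ketone alkynes (b3lyp-d3bj with def2-svp, three starts each, one group turned) two or three were found, the next about as high as the lowest on ten.

Now the saddle point. I take it as optimised at B3LYP-D3(BJ)/def2-SVP in gas phase, along with the minima on both sides. At the saddle point the reacting atoms form a ring of six: C1, C2, C8, C5, C3 and C7. Every other level is a single point on those geometries. I have three questions. How high is the barrier at each level? What is the reaction energy at each? How far does each barrier stand from the value at the geometry's own level?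

Energies are given in electronic energy at B3LYP-D3(BJ)/def2-SVP in the gas phase and a barrier is counted from the separated molecules, unless something else is named. I start from the geometry's own level, with a barrier of 14.3 kcal/mol in electronic energy above the separated molecules at B3LYP-D3(BJ)/def2-SVP in the gas phase. Now the single points, one after another. The first one gives a barrier of 23.7 kcal/mol in electronic energy above the separated molecules at B3LYP/6-31G(d)//B3LYP-D3(BJ)/def2-SVP in the gas phase. Next comes a barrier of 17.7 kcal/mol in electronic energy above the separated molecules at M06-2X/6-31G(d)//B3LYP-D3(BJ)/def2-SVP in the gas phase. The third brings a barrier of 12.9 kcal/mol in electronic energy above the separated molecules at PBE0-D3(BJ)/def2-SVP//B3LYP-D3(BJ)/def2-SVP in the gas phase. Last I write down a barrier of 20.0 kcal/mol in electronic energy above the separated molecules at ωB97X-D/6-311+G(d,p)//B3LYP-D3(BJ)/def2-SVP in the gas phase.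

Now the other end of the path, the product against the separated reactants. I begin again at the geometry's own level, with a -60.0 kcal/mol reaction energy in electronic energy between the separate, relaxed molecules of the two sides at B3LYP-D3(BJ)/def2-SVP in the gas phase. The first single point has a -50.3 kcal/mol reaction energy in electronic energy between the separate, relaxed molecules of the two sides at B3LYP/6-31G(d)//B3LYP-D3(BJ)/def2-SVP in the gas phase. For the second I note a -63.8 kcal/mol reaction energy in electronic energy between the separate, relaxed molecules of the two sides at M06-2X/6-31G(d)//B3LYP-D3(BJ)/def2-SVP in the gas phase. The third carries a -70.4 kcal/mol reaction energy in electronic energy between the separate, relaxed molecules of the two sides at PBE0-D3(BJ)/def2-SVP//B3LYP-D3(BJ)/def2-SVP in the gas phase. The last entry is a -59.1 kcal/mol reaction energy in electronic energy between the separate, relaxed molecules of the two sides at ωB97X-D/6-311+G(d,p)//B3LYP-D3(BJ)/def2-SVP in the gas phase.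

That leaves the third question. I set each barrier against the geometry's own level and keep the same order. To begin, going from B3LYP-D3(BJ)/def2-SVP to B3LYP/6-31G(d)//B3LYP-D3(BJ)/def2-SVP, in electronic energy in the gas phase, raises the barrier, counted from the separated molecules, by 9.4 kcal/mol. Next in line, going from B3LYP-D3(BJ)/def2-SVP to M06-2X/6-31G(d)//B3LYP-D3(BJ)/def2-SVP, in electronic energy in the gas phase, raises the barrier, counted from the separated molecules, by 3.4 kcal/mol. I move on, and going from B3LYP-D3(BJ)/def2-SVP to PBE0-D3(BJ)/def2-SVP//B3LYP-D3(BJ)/def2-SVP, in electronic energy in the gas phase, lowers the barrier, counted from the separated molecules, by 1.4 kcal/mol. Last of the four, going from B3LYP-D3(BJ)/def2-SVP to ωB97X-D/6-311+G(d,p)//B3LYP-D3(BJ)/def2-SVP, in electronic energy in the gas phase, raises the barrier, counted from the separated molecules, by 5.7 kcal/mol.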